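The forecaster could see the two structures, the bonds that change, the level and the medium. It could see no number of the calculation: no energy, no distance, no charge.

The step as drawn is `O=c1o[cH:6][cH:9][cH:8][c:7]1Cl.CC(=O)[C:2]#[CH:3]>>CC(=O)[C:2]1=[CH:3][C@@H:6]2OC(=O)[C@@:7]1(Cl)[CH:8]=[CH:9]2`.

As drawn, from left to right, this step is a Diels-Alder reaction of a 2-pyrone with an alkyne.

Partner A is `O=c1o[cH:6][cH:9][cH:8][c:7]1Cl`, which bears C6, C7, C8 and C9, and partner B is `[CH:3]#[C:2]C(C)=O`, which bears C2 and C3. Partner A is a six-membered ring with one oxygen in it and a carbonyl group next to that oxygen. C6 stands beside the ring oxygen, and C7 carries the chlorine and stands beside the carbonyl carbon. In partner B, C2 carries the acetyl group and C3 is the open end of the triple bond. Two new bonds form, C7-C2 and C6-C3. The drawn product is bicyclic, with the lactone as a bridge, and it has one double bond between C2 and C3 and another between C8 and C9.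

What should set the two new bonds apart? The forecaster reasoned that the acetyl group on C2 would pull electron density out of the triple bond and leave C3 as the electrophilic end. It reasoned that the ring oxygen would donate into C6 and so mistook that carbon for the nucleophilic end of the diene, though such a donor makes the far end, C7, the nucleophilic one. The forecaster expected this pairing of C6 with C3 to govern the approach. C6-C3 should then be the bond that has come a good way at the transition state. The forecaster thought the chlorine on C7 and the acetyl group on C2 would hold the other bond back, with C7-C2 still long.

What should the climb cost? The forecaster reasoned that the ring would have to give up its delocalization and that an alkyne would be a poorer partner than an alkene. It also expected the joining of two substituted carbons at C7-C2 to resist closure. The acetyl group and the ring oxygen were thought to help against these costs. From that balance the forecaster inferred one figure for the climb above the complex.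

Where on the path should the saddle point lie? The forecaster judged that one bond advanced and the other only starting would place it in the middle of the path, neither clearly near the start nor near the end.

How long are the forming bonds at the saddle point? This structure has a single imaginary frequency of 509i cm-1. C6-C3 makes up 89% of the stretching of the two forming bonds in the imaginary mode, and C7-C2 makes up 11% of the stretching of the two forming bonds in the imaginary mode.

The optimised structure has C6-C3 measuring 1.97 Å at the transition state. The forecast of 2.15 Å for C6-C3 is 0.18 Å longer than the calculated value. The product has C6-C3 measuring 1.51 Å at the product end of the path.

The other forming bond comes next, and the optimised structure has C7-C2 measuring 2.60 Å at the transition state. The forecast of 2.55 Å for C7-C2 is 0.05 Å shorter than the calculated value and counts as a hit. The product has C7-C2 measuring 1.54 Å at the product end of the path.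

How high is the climb? Unless something else is named, an energy here is an electronic energy at ωB97M-V/def2-TZVP on geometries from B3LYP-D3(BJ)/def2-SVP in the gas phase, and a barrier is counted from the complex of the two partners. The calculation gives a barrier in electronic energy above the complex of the two partners at ωB97M-V/def2-TZVP//B3LYP-D3(BJ)/def2-SVP in the gas phase that comes to 24.7 kcal/mol. The blind forecast of 26.0 kcal/mol for the barrier in electronic energy above the complex of the two partners at ωB97M-V/def2-TZVP//B3LYP-D3(BJ)/def2-SVP in the gas phase lies 1.3 kcal/mol over the calculated value and counts as a hit. Past the saddle point lies a reaction energy of -32.1 kcal/mol in electronic energy between the minima at the two ends of the path at ωB97M-V/def2-TZVP//B3LYP-D3(BJ)/def2-SVP in the gas phase.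

Which frontier orbitals face each other across the two partners? Partner A has the HOMO of partner A at -6.7 eV at B3LYP-D3(BJ)/def2-SVP and the LUMO of partner A at -2.1 eV at B3LYP-D3(BJ)/def2-SVP. Partner B has the HOMO of partner B at -7.4 eV at B3LYP-D3(BJ)/def2-SVP and the LUMO of partner B at -1.8 eV at B3LYP-D3(BJ)/def2-SVP. The gap from the HOMO of partner A to the LUMO of partner B at B3LYP-D3(BJ)/def2-SVP, 4.9 eV, is smaller than the gap from the HOMO of partner B to the LUMO of partner A at B3LYP-D3(BJ)/def2-SVP, 5.3 eV.

Does charge pass between the partners on the way up? Charges are IAO charges and bond orders are Wiberg bond orders in the IAO basis, at B3LYP-D3(BJ)/def2-SVP. Partner A has given up 0.06 e of charge at the transition state, and partner B has taken up 0.06 e of charge at the transition state.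

How far has each forming bond come? The saddle point has C6-C3 with a bond order of 0.47 at the transition state and C7-C2 with a bond order of 0.19. C6-C3 has covered 47% of the way to its product bond order, and C7-C2 has covered 19% of the way to its product bond order. At the transition state, C7-C2 is less advanced than C6-C3, and along the path C6-C3 changes before C7-C2. The pair shows a synchronicity of 0.58 at the transition state.

And the bonds already present in the two partners? The alkyne unit has C2-C3 with a bond order of 2.38 at the transition state. Around the ring, the same structure has C8-C9 with a bond order of 1.45, C7-C8 with a bond order of 1.41 and C9-C6 with a bond order of 1.30.

What remains is the place of this structure on the path. The path has a single stage. The two forming bonds have made 33% of their change in bond order on average at the transition state. The blind forecast that the transition state would be central does not hold: the saddle point is early.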